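In the diene `C=CC(=C)Cl`, written with labels as `Cl[C:7]([CH:8]=[CH2:9])=[CH2:5]`, the chlorine atom sits on C7, an inner carbon of the four-carbon chain, and C7 carries the methylene end C5. The other inner carbon, C8, bears only hydrogen and is joined to the second methylene end, C9. The partner is the aldehyde `[O:1]=[CH:6]C1CC1`, whose carbonyl carbon C6 is bonded directly to a cyclopropyl ring and whose oxygen is O1.

The product `Cl[C:7]1=[CH:8][CH2:9][O:1][C@H:6](C2CC2)[CH2:5]1` shows how the two are joined. C5-C6 forms and C9-O1 forms, so a six-membered ring containing one oxygen closes. Within the former diene, C5-C7 drops to a single bond and C8-C9 drops to a single bond, while C7-C8 rises to a double bond; the chlorine thus ends on a ring double bond. The carbonyl bond C6-O1 drops to a single bond, and C6, still holding the cyclopropyl group, becomes a stereocentre next to the ring oxygen. At the saddle point the reacting atoms form a ring of six atoms, and the arrangement located is the exo one.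

The saddle point and the minima on both sides were optimised at B3LYP-D3(BJ)/def2-SVP in the gas phase; every other level enters only as a single point on those structures. Two questions are then open. How far does the barrier of this one step differ when the level is exchanged? And how does the reaction energy come out at each level?

On conventions, barriers are counted from the separated molecules; unless something else is named they are given in electronic energy, in the gas phase, at B3LYP-D3(BJ)/def2-SVP.

The shifts come first, beginning with the level that keeps the same functional name and exchanges the basis set. For this pair, in electronic energy in the gas phase, the change from B3LYP-D3(BJ)/def2-SVP to B3LYP-D3(BJ)/6-31G(d)//B3LYP-D3(BJ)/def2-SVP moves the barrier, counted from the separated molecules, by 1.0 kcal/mol, which counts as about the same. Turning to the next level, in electronic energy in the gas phase, the change from B3LYP-D3(BJ)/def2-SVP to M06-2X/6-311+G(d,p)//B3LYP-D3(BJ)/def2-SVP raises the barrier, counted from the separated molecules, by 3.8 kcal/mol. For the remaining one, in electronic energy in the gas phase, the change from B3LYP-D3(BJ)/def2-SVP to PBE0-D3(BJ)/def2-TZVP//B3LYP-D3(BJ)/def2-SVP moves the barrier, counted from the separated molecules, by 0.6 kcal/mol, which counts as about the same.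

The barriers themselves are given in the same order of levels: keeping the structures of the saddle point and of the minima on both sides as B3LYP-D3(BJ)/def2-SVP gave them, the barrier in electronic energy above the separated molecules in the gas phase is 24.1 kcal/mol at B3LYP-D3(BJ)/def2-SVP, 23.2 kcal/mol at B3LYP-D3(BJ)/6-31G(d), 27.9 kcal/mol at M06-2X/6-311+G(d,p) and 23.6 kcal/mol at PBE0-D3(BJ)/def2-TZVP.

The reaction energies are a separate matter. At the geometry's own level the calculation yields a -25.0 kcal/mol reaction energy in electronic energy between the separate, relaxed molecules of the two sides at B3LYP-D3(BJ)/def2-SVP in the gas phase. The second level has a -24.9 kcal/mol reaction energy in electronic energy between the separate, relaxed molecules of the two sides at B3LYP-D3(BJ)/6-31G(d)//B3LYP-D3(BJ)/def2-SVP in the gas phase. The third single point corresponds to a -26.5 kcal/mol reaction energy in electronic energy between the separate, relaxed molecules of the two sides at M06-2X/6-311+G(d,p)//B3LYP-D3(BJ)/def2-SVP in the gas phase. The series closes with a -28.5 kcal/mol reaction energy in electronic energy between the separate, relaxed molecules of the two sides at PBE0-D3(BJ)/def2-TZVP//B3LYP-D3(BJ)/def2-SVP in the gas phase.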